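`COC[C:2]#[N+:1][N-:10][C:4]1=[C:8]([CH3:7])CCC1`

On the nitrile carbon C2 of `COC[C:2]#[N+:1][N-:10][C:4]1=[C:8]([CH3:7])CCC1` sits a methoxymethyl group. C2 is triply bonded to N1, which carries the formal plus charge, and N1 is bonded to N10, which carries the formal minus charge. N10 is bonded to C4, a carbon of a five-membered ring of carbons. C4 is doubly bonded to its ring neighbour C8, and C8 bears the methyl carbon C7. The reaction as drawn is `COC[C:2]#[N+:1][N-:10][C:4]1=[C:8]([CH3:7])CCC1>>COC/[CH:2]=[N:1]/[N:10]=[C:4]1/CCC[C:8]1=[CH2:7]`. The step drawn here, read from left to right, is a [1,6] shift of hydrogen from a methyl group, cis to the dipole on the far carbon of the vinyl group, to the nitrile carbon of an N-vinyl nitrile imine, giving an azine. This shift is one of two rival steps of this nitrile imine, and this calculation does not show it to beat the other, ring closure to a 4H-pyrazole. H7 passes from C7 to C2: H7-C7 breaks and H7-C2 forms. C7 has three hydrogens in the nitrile imine, H7 among them, and in the azine it is a methylene end with two. C7-C8 rises to a double bond. C8-C4 drops to a single bond. C4-N10 rises to a double bond. N1-C2, drawn triple in the nitrile imine, is drawn double in `[CH2:7]=[C:8]1CCC/[C:4]1=[N:10]/[N:1]=[CH:2]/COC`, where C2 holds the former H7 and the methoxymethyl group. The azine is drawn with no formal charges on N1 and N10.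

As its zero a barrier has the reactant at its lowest located minimum; every structure stays as optimised in the gas phase; a solvent model changes the energy alone; the barriers told here are electronic energies, all at B3LYP-D3(BJ)/def2-SVP. For this step the calculation gives a barrier of 26.9 kcal/mol in the gas phase and of 26.4 kcal/mol in a conductor-like polarizable continuum model of toluene, and the shift is -0.5 kcal/mol. In the class as counted, 99 steps, the shift of the barrier has -0.3 kcal/mol as its median and -0.5 kcal/mol to -0.1 kcal/mol as the span of eight in ten; this step is one of the counted; it lies at the lower edge of that span. Should a further step of the class come up, the barrier in the gas phase less 0.3 kcal/mol serves as the estimate of the one in the conductor-like model of toluene, the margin being 0.2 kcal/mol, the farthest that the span runs from its median; the margin speaks of the shift alone and leaves open whether the continuum model is right; with 0.2 kcal/mol of margin on 0.3 kcal/mol, eight cases of ten share the sign of the shift, while its size runs from -0.5 kcal/mol to -0.1 kcal/mol: which way is settled, how far is not. On the present step 26.9 kcal/mol less 0.3 kcal/mol comes out at 26.6 kcal/mol; computed in the conductor-like model of toluene, the barrier is 26.4 kcal/mol, and that leaves 0.2 kcal/mol, inside the margin; had nothing been taken off, 0.5 kcal/mol would lie between the two.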